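`Br[C:1]#[N+:8][O-:4].CN(C)C(=O)[CH:6]=[C:5](C)C`

Five atoms make up the ring in which the bonds change: C1, N8 and O4 come from one reactant, C5 and C6 from the other. The step as drawn runs `Br[C:1]#[N+:8][O-:4].CN(C)C(=O)[CH:6]=[C:5](C)C>>CN(C)C(=O)[C@@H:6]1[O:4][N:8]=[C:1](Br)[C:5]1(C)C`. As drawn, from left to right, this step is a 1,3-dipolar cycloaddition of a nitrile oxide to an alkene.

One reactant, `Br[C:1]#[N+:8][O-:4]`, is a short chain: bromine on C1, C1 triply bonded to N8, and N8 bonded to O4. N8 carries the formal positive charge and O4 the formal negative one. The other reactant, `CN(C)C(=O)[CH:6]=[C:5](C)C`, has its double bond between C5 and C6; C5 bears two methyl groups, and C6 bears one hydrogen and the dimethylamide group, attached through its carbonyl carbon.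

Two bonds form. C1-C5 joins the carbon bearing bromine to the carbon bearing the two methyl groups, and O4-C6 joins the oxygen to the carbon bearing the dimethylamide group. C5-C6 drops to a single bond. C1-N8 is drawn triple on the left of the arrow and double on the right, and the bromine stays on C1. The formal charges are gone from the drawing on the right. The product, `CN(C)C(=O)[C@@H]1ON=C(Br)C1(C)C`, holds a five-membered ring of one oxygen, one nitrogen and three carbons, with the oxygen and the nitrogen as neighbours.

The drawing leaves open the height of the climb and the place of the transition state on the path. The path is now followed from the reactant end. Here the level is B3LYP-D3(BJ)/def2-SVP in the gas phase, energies are told in electronic energy and a barrier is measured from the complex of the two partners, save where something else is named. Bond orders are Wiberg bond orders in the IAO basis and charges are IAO charges.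

On the path, the atoms to watch are C1 with C5 and O4 with C6. 1% of the way along the stretch of the path in which the bonds change, the electronic energy at B3LYP-D3(BJ)/def2-SVP in the gas phase lies 10.3 kcal/mol above the complex of the two partners; C1-C5 measures 2.58 Å (bond order 0.06), O4-C6 measures 2.63 Å (0.04).

How high is the barrier? The calculation finds a 15.1 kcal/mol barrier in electronic energy above the complex of the two partners at B3LYP-D3(BJ)/def2-SVP in the gas phase. Beside it stands a 19.0 kcal/mol barrier in electronic energy above the complex of the two partners at ωB97M-V/def2-TZVP//B3LYP-D3(BJ)/def2-SVP in the gas phase.

Where does the transition state lie? The transition state lies at 29% of the stretch of the path in which the bonds change.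

How far have the two forming bonds come at the transition state? The two forming bonds have made 25% of their change in bond order at the transition state, on average: by that measure (under 40% early, over 60% late) it is early; where it lies on the way, in per cent of the stretch, is another measure. The path runs in one stage.

The next point to read is again at C1-C5 and O4-C6. 49% of the way along the stretch of the path in which the bonds change, the electronic energy at B3LYP-D3(BJ)/def2-SVP in the gas phase lies 10.9 kcal/mol above the complex of the two partners; C1-C5 measures 1.98 Å (bond order 0.55), O4-C6 measures 2.22 Å (0.38). From the point at 49% of that stretch the energy has 46.1 kcal/mol yet to fall to the minimum at the product end of the path. The step carries a -35.2 kcal/mol reaction energy in electronic energy between the minima at the two ends of the path at B3LYP-D3(BJ)/def2-SVP in the gas phase. B3LYP-D3(BJ)/def2-SVP puts this step's reaction energy too high: on the same geometries ωB97M-V/def2-TZVP gives -45.2 kcal/mol.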